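What does this step cost in energy?

`Cn1nc(cc1C(Nc1c([c:8]cc(S(=O)(=O)N2CCCC2)c1)N(C(=O)c1cc(C(F)(F)F)nn1C)C[CH:6]=[CH2:2])=O)C(F)(F)F>>C(F)(F)(c1cc(n(C)n1)C(Nc1cc(S(N2CCCC2)(=O)=O)c[c:8]2c1N(C(=O)c1cc(nn1C)C(F)(F)F)C[C@H:6]2[CH2:2])=O)F`

This is a five-membered ring closure by an aryl radical on an allyl group.

Which bonds change? Reading the two sides gives one new bond: C6-C8 forms. C2-C6 becomes a single bond. In the reactant, C8 is the aromatic carbon with the open valence, and C2 and C6 make up the double bond of the allyl group. In the product, C2 is a methylene end with the open valence, outside the new ring.

Which groups stand beside the reacting atoms? C8 has two ring neighbours: an aromatic carbon bearing a hydrogen and the aromatic carbon bearing the amide nitrogen. That nitrogen carries the acyl group and the methylene group that links it to C6. C6 bears one hydrogen, and C2 bears two.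

How far apart are the two carbons at the top of the barrier, and what has become of the double bond there? The optimised structure shows C6-C8 measuring 2.28 Å at the saddle beside C2-C6 of length 1.35 Å at the saddle.

What do the structures on either side show? They have a C2-C6 distance of 1.32 Å at the reactant end and C2-C6 measuring 1.48 Å in the path's last minimum, together with C6-C8 measuring 1.52 Å at the path's product end.

Now the energy. For all that comes next, the zero is the minimum on the reactant side, in gas-phase electronic energy. A neural network potential named OrbMol v2 supplied both energies and geometries.

How high is the climb? The step faces a barrier that comes to 2.8 kcal/mol. The path started from one starting conformer.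

And where does the step finish? The computation finds a -32.3 kcal/mol reaction energy from the first minimum to the last. The potential was trained to match ωB97M-V with def2-TZVPD.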